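Exam question: for the step `C/[N+:6]([CH2-:7])=[CH:9]/[C:2](C)=O.C[C:1](C(F)(F)F)=[CH2:4]>>C[N:6]1[CH2:7][CH2:4][C@@:1](C)(C(F)(F)F)[C@@H:9]1[C:2](C)=O`, follow the atoms from the reactant end of the path to the product end, and state where the transition state lies and how the new bonds change in sequence.

Answer. At the reactant end of the path stand two separate molecules, `C/[N+:6]([CH2-:7])=[CH:9]/[C:2](C)=O` and `C[C:1](C(F)(F)F)=[CH2:4]`. In the one, N6 bears a formal positive charge and carries a methyl group; it is joined by a double bond to C9 and by a single bond to C7, and C7 bears the formal negative charge. C9 also holds the carbonyl carbon C2, which carries a methyl group and an oxygen. In the other molecule, C1 and C4 share a double bond: C4 is a methylene end, and C1 carries a methyl group and the trifluoromethyl group. The step drawn here, read from left to right, is a 1,3-dipolar cycloaddition of an azomethine ylide to an alkene. Two bonds form, C9-C1 and C7-C4, and C1-C4 and N6-C9 each drop to a single bond. The drawn product `CC(=O)[C@@H]1N(C)CC[C@@]1(C)C(F)(F)F` holds a five-membered ring with one nitrogen.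

For the energies of this path, energies are given in electronic energy at B3LYP-D3(BJ)/def2-SVP in the gas phase and a barrier is counted from the complex of the two partners, unless something else is named. For the bonds, by bond order is meant the Wiberg bond order in the IAO basis. Look at the pairs C9 with C1 and C7 with C4: once 3% of the stretch of the path in which the bonds change lies behind, the electronic energy at B3LYP-D3(BJ)/def2-SVP in the gas phase has come to 2.3 kcal/mol above the complex of the two partners; C9-C1 measures 2.97 Å (bond order 0.05), C7-C4 measures 2.70 Å (0.09).

Where does the transition state lie? The transition state is reached at 34% of the stretch of the path in which the bonds change. How high is that point? In the calculation the climb comes out as a barrier that comes to 5.9 kcal/mol above the complex of the two partners, in electronic energy at B3LYP-D3(BJ)/def2-SVP in the gas phase. The calculation also yields a barrier that comes to 9.6 kcal/mol above the complex of the two partners, in electronic energy at ωB97M-V/def2-TZVP//B3LYP-D3(BJ)/def2-SVP in the gas phase. The transition state on this path has the exo shape, and the carbonyl group on C9 is s-cis. Endo and exo go by the alkene's methyl group here, and not by its trifluoromethyl group.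

Is this transition state early or late? Early or late is judged here by the bond orders: on average the two forming bonds have come 27% of their way at the transition state (early under 40%, late over 60%), which makes it early; the place on the way, in per cent of the stretch, is a second measure. Which of the two new bonds has come further there? At the transition state, C9-C1 is less advanced than C7-C4. Do the two new bonds change together or one after the other? Along the path C7-C4 changes before C9-C1. C7-C4 is half changed at 40% of the stretch of the path in which the bonds change, and C9-C1 is half changed at 66% of that stretch. The path runs in one stage.

Back at the pairs C9 with C1 and C7 with C4, once 98% of the stretch of the path in which the bonds change lies behind, the electronic energy at B3LYP-D3(BJ)/def2-SVP in the gas phase has come to 28.2 kcal/mol below the complex of the two partners; C9-C1 measures 1.78 Å (bond order 0.81), C7-C4 measures 1.56 Å (0.98). The path goes on beyond the point at 98% of that stretch: the energy there is still 9.2 kcal/mol above the minimum at the product end of the path. For the whole step the calculation gives a reaction energy that comes to -37.4 kcal/mol between the minima at the two ends of the path, in electronic energy at B3LYP-D3(BJ)/def2-SVP in the gas phase. On the same geometries the more reliable ωB97M-V/def2-TZVP gives this step a reaction energy of -45.5 kcal/mol.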